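Look at what sits on the atoms that will react. In `c1ccc([C:2]#[N+:9][CH2-:1])cc1` a phenyl group sits on C2, which is triply bonded to N9. N9 carries the formal plus charge, and C1 is a bare methylene end with the formal minus charge. In `C[C:8]#[C:3]CC#N` the triple bond joins C8, which carries a methyl group, to C3, which carries a cyanomethyl group. The cyano group stands one carbon away from C3, and nothing else on this molecule tells the two alkyne carbons apart.

There are two ways to join these ends, and each gives a five-membered ring holding one nitrogen. Path 1 is drawn as `c1ccc([C:2]#[N+:9][CH2-:1])cc1.C[C:8]#[C:3]CC#N>>C[C:8]1=[C:3](CC#N)[CH2:1][N:9]=[C:2]1c1ccccc1`. There C2-C8 forms and C1-C3 forms, which places the methyl-bearing C8 beside the phenyl-bearing C2. Path 2 leads to `C[C:8]1=[C:3](CC#N)[C:2](c2ccccc2)=[N:9][CH2:1]1`. Here C2-C3 forms and C1-C8 forms, which places the cyanomethyl-bearing C3 beside C2.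

The forecaster reasoned that C1 would be the nucleophilic end and that C2 would be the electrophilic end needing room, but it was probably mistaken about the polarity, since in a nitrile ylide like this the nucleophilic end is usually the phenyl-bearing carbon. It expected the cyano group to make C3 somewhat poorer in electrons. C3 was also expected to be the more encumbered alkyne carbon. The forecaster expected that C1 would seek C3, and that C2 would seek C8. Path 2 would then be the wrong pairing on both counts. The forecaster expected that path 1 would have the lower barrier.

What follows is electronic energy at ωB97M-V/def2-TZVP on geometries from B3LYP-D3(BJ)/def2-SVP in the gas phase, with each barrier counted from the separated molecules, wherever nothing else is named. The blind forecast that path 1 would have the lower barrier does not hold: the barrier in electronic energy above the separated molecules at ωB97M-V/def2-TZVP//B3LYP-D3(BJ)/def2-SVP in the gas phase on path 1, 9.3 kcal/mol, and that on path 2, 8.4 kcal/mol, are about the same. Set side by side, the barrier in electronic energy above the separated molecules at ωB97M-V/def2-TZVP//B3LYP-D3(BJ)/def2-SVP in the gas phase of path 2 and that of path 1 lie 0.9 kcal/mol apart, which counts as about the same. Path 2 and path 1 lie too close to name a winner.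

What do the two saddle points look like? By bond order is meant the Wiberg bond order in the IAO basis, by charge the IAO charge, at B3LYP-D3(BJ)/def2-SVP. The transition state is early in both paths.

Take the new bonds one pair at a time. C2-C8 has made 18% of its change in bond order at the transition state of path 1, and C1-C3 has made 19% of its change in bond order. At the transition state of path 1, C1-C3 and C2-C8 are about equally far along. The other pairing comes next. C2-C3 has made 19% of its change in bond order at the transition state of path 2, and C1-C8 has made 20% of its change in bond order. For this pair, C1-C8 and C2-C3 are about equally far along at the transition state of path 2.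

Now the charges on the two alkyne carbons. Path 1 has -0.04 e on C8 at the transition state of path 1 and -0.11 e on C3. Path 2 has -0.09 e on C3 at the transition state of path 2 and -0.06 e on C8. The expectation that C3 would be poorer in electrons does not hold at these transition states, where it is more negative than C8. Turning to the two ends of the phenyl-bearing molecule, the two paths are about the same in the charge on C2 and the charge on C1, all at the transition state.

For a second reading of the barriers, the barrier in electronic energy above the separated molecules at B3LYP-D3(BJ)/def2-SVP in the gas phase on path 1, 6.3 kcal/mol, is higher than that on path 2, 5.1 kcal/mol. At the product end stand the two rings, and the reaction energy in electronic energy between the separate, relaxed molecules of the two sides at ωB97M-V/def2-TZVP//B3LYP-D3(BJ)/def2-SVP in the gas phase on path 2, -95.9 kcal/mol, is lower than that on path 1, -94.6 kcal/mol.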